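A forecaster working blind could see the two structures, the bonds that change, the level and the medium, but no number of the calculation. The reaction as drawn is `CC(=O)[N-:2]/[N+:9](C)=[N:7]/C.CC(=O)[C:6]#[CH:3]>>CC(=O)[N:2]1[N:9](C)[N:7](C)[C:6](C(C)=O)=[CH:3]1`.

The step drawn here, read from left to right, is a 1,3-dipolar cycloaddition of an azimine to an alkyne. Partner A is `C/[N:7]=[N+:9](\C)[N-:2]C(C)=O`, which bears N2, N7 and N9, and partner B is `[CH:3]#[C:6]C(C)=O`, which bears C3 and C6. In partner A, N2 bears an acetyl group and the formal negative charge, N9 bears a methyl group and the formal positive charge, and N7 bears the second methyl group. In partner B, the acetyl group stands on C6, and C3 is the terminal carbon of the triple bond. Across the step, N2-C3 and N7-C6 form and close a ring of five atoms, N7-N9 drops to a single bond, and C6-C3 drops to a double bond.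

The forecaster reasoned that the acetyl group would delocalize the negative charge on N2 and leave N2 the more nucleophilic terminus. It reasoned that conjugation with the acetyl group on C6 would make C3 electrophilic. The forecaster expected the N2-C3 bond to be the more advanced of the two. N7 was thought to face a less inviting carbon in C6, so N7-C6 should lag. The forecaster assumed a moderate difference between the two lengths because the polar pairing was matched. The forecaster judged partner A a high-energy, strongly polarized dipole and partner B a good dipolarophile. The barrier above the complex should therefore be modest. Formation of two new bonds from a pi system should make the step strongly exothermic, and that should push the transition state toward the reactant side. The forecaster concluded that the transition state would be central, with the shorter bond at N2-C3.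

The optimised saddle point has a single imaginary frequency of 364i cm-1. How long are the two forming bonds there? The structure has N2-C3 measuring 1.90 Å at the transition state. The forecast of 2.15 Å for N2-C3 came out 0.25 Å too long. At the other terminus of the dipole it has N7-C6 measuring 2.66 Å. The forecast of 2.38 Å for N7-C6 came out 0.28 Å too short. The ring is then complete, with N2-C3 measuring 1.39 Å at the product end of the path and N7-C6 measuring 1.43 Å.

The energies come next, and energies are given in electronic energy at ωB97M-V/def2-TZVP//B3LYP-D3(BJ)/def2-SVP in the gas phase, unless something else is named, and a barrier is counted from the complex of the two partners. On the frontier orbitals, the gap from the HOMO of partner B to the LUMO of partner A at B3LYP-D3(BJ)/def2-SVP, 5.6 eV, is larger than the gap from the HOMO of partner A to the LUMO of partner B at B3LYP-D3(BJ)/def2-SVP, 4.3 eV. What does it cost to bring the partners into the geometry of the saddle point? Both partners pay, and the electronic distortion energy of partner A at B3LYP-D3(BJ)/def2-SVP in the gas phase, 7.0 kcal/mol, is smaller than that of partner B, 9.7 kcal/mol. Set against this cost stands an electronic interaction energy of -18.9 kcal/mol between the two distorted partners at the transition state at B3LYP-D3(BJ)/def2-SVP in the gas phase. The step as a whole comes to a -59.6 kcal/mol reaction energy in electronic energy between the minima at the two ends of the path at ωB97M-V/def2-TZVP//B3LYP-D3(BJ)/def2-SVP in the gas phase. How high is the climb? For the climb itself the calculation gives a barrier of 13.3 kcal/mol in electronic energy above the complex of the two partners at ωB97M-V/def2-TZVP//B3LYP-D3(BJ)/def2-SVP in the gas phase. The blind forecast of 11.0 kcal/mol for the barrier in electronic energy above the complex of the two partners at ωB97M-V/def2-TZVP//B3LYP-D3(BJ)/def2-SVP in the gas phase came out 2.3 kcal/mol too low.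

The electronic structure of the saddle point remains, and the bond orders are of Wiberg's kind, in the IAO basis and the charges are IAO charges, at B3LYP-D3(BJ)/def2-SVP. The two forming bonds appear as N2-C3 with a bond order of 0.46 at the transition state and N7-C6 with a bond order of 0.15. The remaining ring bonds carry N7-N9 with a bond order of 1.50, C6-C3 with a bond order of 2.37 and N9-N2 with a bond order of 1.16. For the acylated nitrogen, the path offers a charge of -0.37 e on N2 at the reactant end of the path and then a charge of -0.25 e on N2 at the transition state. For the terminal carbon, it offers a charge of -0.14 e on C3 at the reactant end of the path and then a charge of -0.15 e on C3 at the transition state. The motion across the saddle point is the next thing to look at. Of the stretching of the two forming bonds in the imaginary mode, N2-C3 makes up 95%. The path runs in two stages through a single transition state, with no minimum between them. How far have the bonds come at the saddle point? N2-C3 has made 40% of its change in bond order at the transition state, and N7-C6 has made 14% of its change in bond order. The two forming bonds have made 27% of their change in bond order on average. The blind forecast that the transition state would be central does not hold: this is an early transition state.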